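Which bonds have to be made and broken in `[H]/[N:1]=[C:7](/C=C)[CH2:3][CH:2](C)[OH:5]>>C[CH:2]=[O:5].C=C[C:7]([NH2:1])=[CH2:3]`, and what should I allow for on the barrier of a step like this one?

Start with that list. N1-H5 forms, while O5-H5 and C2-C3 break, so one bond is made and two are broken. What is called its class here: steps of two public data sets, computed anew, whose bonds form, break and change in order between the same elements and in the same pattern as this one's.

Now take the reactant, `[H]/[N:1]=[C:7](/C=C)[CH2:3][CH:2](C)[OH:5]`, and read along its chain. It is an open chain, with no ring as drawn. At one end stands an imine: N1 is double-bonded to C7 and bears one hydrogen of its own. C7 carries a vinyl group and is single-bonded to C3, a methylene carbon. C3 is bonded to C2, and C2 bears a methyl group, one hydrogen and the hydroxyl oxygen O5. This end of the molecule is a secondary alcohol, and H5 is the hydroxyl hydrogen on O5.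

So the chain from N1 to O5 runs through C7, C3 and C2, and H5 is the atom that links its two ends in this step. At the saddle point the reacting atoms form a ring of six atoms: N1, C7, C3, C2, O5 and H5.

Three further bonds change their order. C2-O5 rises to a double bond. C3-C7 rises to a double bond. C7-N1 drops to a single bond. The methyl group on C2 and the vinyl group on C7 stay as drawn.

The products are acetaldehyde, `C[CH:2]=[O:5]`, with O5 as its carbonyl oxygen, and the amino diene `C=C[C:7](=[CH2:3])[NH2:1]`, where N1 bears the former H5 beside its own hydrogen and C3 is now a terminal methylene on C7.

Barriers from the minimum at the reactant end of the path, in electronic energy, in the gas phase, on geometries optimised at B3LYP-D3(BJ)/def2-SVP. At M06-2X/def2-TZVP this step's barrier is 41.1 kcal/mol, at ωB97M-V/def2-TZVP 41.7 kcal/mol: a move by +0.6 kcal/mol. The 31 steps of its class computed alike show +0.5 kcal/mol in the median for that change, eight of ten between -0.1 kcal/mol and +1.4 kcal/mol: this step lies inside that span. The class's median move, +0.5 kcal/mol, is small: what counts on a next step of this class computed alike is the allowance: the barrier at M06-2X/def2-TZVP with the median added came within 0.9 kcal/mol of the barrier at ωB97M-V/def2-TZVP in eight of ten or more of these steps. This step's own sum, 41.6 kcal/mol, misses its barrier at ωB97M-V/def2-TZVP by 0.1 kcal/mol: within the allowance; without the median added the miss is 0.6 kcal/mol; this step is one of the 31 steps counted.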